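`C[N:3]([CH:6]=[O:4])[Si:1](C)(C)C>>C/[N:3]=[CH:6]/[O:4][Si:1](C)(C)C`

`CC(C)[C:6](=[O:4])[N:3](C)[Si:1](C)(C)C>>CC(C)/[C:6]([O:4][Si:1](C)(C)C)=[N:3]\C`

The two reactions drawn here belong to one class: read from left to right, each is a 1,3-shift of a silyl group from nitrogen to oxygen.

The single change between the two structures: C6 carries a hydrogen in the hydrogen member and an isopropyl group in the isopropyl member. Everything else in the drawing is shared. Each reactant is an amide: N3 holds a methyl group, a trimethylsilyl group through Si1, and the carbonyl carbon C6, which is double-bonded to O4. The hydrogen member starts from a formamide, the isopropyl member from the amide of isobutyric acid. Bonds, for both members: Si1-O4 forms and Si1-N3 breaks. In the same step, N3-C6 rises to a double bond and C6-O4 drops to a single bond. Position of the varied group: it is bonded to C6, and C6 is next to both N3 and O4, the two atoms between which Si1 changes partner. As drawn, C6 neither forms nor breaks a bond; its links to N3 and O4 differ in order across the arrow. Products: silyl imidates. O4 now links C6 to Si1, and N3 keeps its methyl group and is double-bonded to C6, which still holds its hydrogen or isopropyl group.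

Either member's barrier starts from the reactant at its lowest located minimum; a gap is called only where it is larger than 1.0 kcal/mol; one set of geometries, from B3LYP-D3(BJ)/def2-SVP, serves both levels; every barrier below is an electronic energy in the gas phase.

At B3LYP-D3(BJ)/def2-SVP the calculation gives 21.4 kcal/mol for the hydrogen member and 17.0 kcal/mol for the isopropyl member; between the two lies a gap of 4.4 kcal/mol, the isopropyl member being the lower.

At B3LYP-D3(BJ)/def2-TZVP one finds a barrier of 20.9 kcal/mol for the hydrogen member and of 16.5 kcal/mol for the isopropyl member, a gap of 4.4 kcal/mol with the isopropyl member as the lower.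

Between B3LYP-D3(BJ)/def2-SVP and B3LYP-D3(BJ)/def2-TZVP the two barriers move by -0.5 kcal/mol (the hydrogen member) and -0.5 kcal/mol (the isopropyl member): taken as the isopropyl member's barrier less the hydrogen member's, the gap is -4.4 kcal/mol before the change and after, the same to the tenth.

Across 244 counted pairs of 171 reactions in this class, 0.5 kcal/mol is the median size of a barrier's move and 0.2 kcal/mol that of a gap's; eight of ten gaps move by 0.4 kcal/mol or less; the order that is called at B3LYP-D3(BJ)/def2-SVP, in 162 pairs, stands at B3LYP-D3(BJ)/def2-TZVP in 150, is turned round in none and is too close to call in 12; this pair is among those counted.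

As for a further pair of this class, the gap at B3LYP-D3(BJ)/def2-SVP carries over to B3LYP-D3(BJ)/def2-TZVP as it is, within 0.4 kcal/mol in eight cases of ten; against a gap's 0.2 kcal/mol, a barrier's own median move is 0.5 kcal/mol: twice as much or more; how true either level is lies outside these numbers.

For this pair the gap's move is 0.0 kcal/mol: within the 0.4 kcal/mol that covers eight cases of ten; the isopropyl member has the lower barrier at B3LYP-D3(BJ)/def2-SVP and at B3LYP-D3(BJ)/def2-TZVP alike: the order holds.

How often such an estimate holds was counted on some computed cases of the class; for further cases it may hold less often.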